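Note to self: read the drawing before touching any energy. The alkene `[CH2:8]=[CH:2]CC(C)C` has the isobutyl group on C2, and C8 is a bare methylene end. The ring `[cH:7]1[cH:9][n:5][n:10][cH:6][n:1]1` has six atoms and no substituent at all: C6, C7 and C9 each carry one hydrogen. C6 sits between N1 and N10. C9 has C7 and N5 as its neighbours. So the only substituent on any reacting atom is the isobutyl group on C2.

Two bonds must form, C9-C8 and C6-C2, and C8-C2 drops to a single bond. In `CC(C)C[C@H:2]1[CH2:8][C@@H:9]2[CH:7]=[N:1][C@H:6]1[N:10]=[N:5]2`, N5-N10 and C7-N1 are drawn as double bonds, while C9-N5, N10-C6, C7-C9 and C6-N1 are drawn as single bonds. C6 and C9 are the two junction carbons there, joined through three two-atom links: N10 and N5, N1 and C7, C2 and C8.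

As drawn, from left to right, this step is a Diels-Alder reaction of an azine with an alkene.

What would one expect from these structures alone? The forecaster reasoned that both new bonds would form through a single transition state, with no intermediate. It reasoned that the ring would be the electron-poor partner and the alkene a plain olefin with no activating group, so that the electronic match would be only modest. The forecaster argued that pairing C6 with the substituted carbon C2 would fall short of what the frontier orbitals would choose. The ring would have to give up its stabilization as well, and that should push the barrier up.

The forecaster judged that the two new bonds would not advance equally. It reasoned that C6 would be the most electrophilic site, but that its partner C2 would be harder to reach with the isobutyl group on it. The alkene's larger nucleophilic coefficient should lie on the unsubstituted end C8. C9-C8 was expected to run ahead of C6-C2, which should still be long at the transition state and catch up afterwards. The forecaster concluded that the transition state would be central, because the ring would lose its stabilization and the bicyclic adduct would be at best mildly downhill.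

Now the path. What follows is electronic energy at B3LYP-D3(BJ)/def2-SVP in the gas phase wherever nothing else is named, with each barrier counted from the complex of the two partners. By bond order is meant the Wiberg bond order in the IAO basis, by charge the IAO charge.

The pair to watch all the way along is the two distances C9-C8 and C6-C2, each with its bond order. 4% into the stretch of the path in which the bonds change, the electronic energy at B3LYP-D3(BJ)/def2-SVP in the gas phase stands at 10.0 kcal/mol above the complex of the two partners; C9-C8 is 2.62 Å long (bond order 0.06), C6-C2 is 2.61 Å long (0.06).

Where does the transition state lie? The transition state lies at 54% of the stretch of the path in which the bonds change. What do the two distances look like there? 54% into the stretch of the path in which the bonds change, the electronic energy at B3LYP-D3(BJ)/def2-SVP in the gas phase stands at 21.4 kcal/mol above the complex of the two partners; C9-C8 is 2.11 Å long (bond order 0.42), C6-C2 is 2.15 Å long (0.38).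

And how high is that saddle? The transition state has a barrier of 21.4 kcal/mol in electronic energy above the complex of the two partners at B3LYP-D3(BJ)/def2-SVP in the gas phase. Beside it stands a barrier of 23.5 kcal/mol in electronic energy above the complex of the two partners at ωB97M-V/def2-TZVP//B3LYP-D3(BJ)/def2-SVP in the gas phase. On the height of the climb, the blind forecast of 25.0 kcal/mol for the barrier in electronic energy above the complex of the two partners at B3LYP-D3(BJ)/def2-SVP in the gas phase lies 3.6 kcal/mol over the calculated value. The blind forecast that the transition state would be central holds: judged by how far the bond changes have come, the transition state is central. Now the shape of the whole profile: the forecast that the path would run in one stage holds: the path runs in one stage.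

And the sequence of the two new bonds? The forecast that C9-C8 would change before C6-C2 along the path does not hold: along the path C9-C8 and C6-C2 change together. How far has each one got at the transition state? At the transition state, C9-C8 and C6-C2 are about equally far along. Per bond, C9-C8 is half changed at 58% of the stretch of the path in which the bonds change, and C6-C2 is half changed at 61% of that stretch.

Beyond the saddle, the same pair of distances is worth one more look. 75% into the stretch of the path in which the bonds change, the electronic energy at B3LYP-D3(BJ)/def2-SVP in the gas phase stands at 14.5 kcal/mol above the complex of the two partners; C9-C8 is 1.89 Å long (bond order 0.71), C6-C2 is 1.95 Å long (0.66).

The point at 75% of that stretch is not the path's end: its energy stands 24.0 kcal/mol above the minimum at the product end of the path. The step has a reaction energy in electronic energy between the minima at the two ends of the path at B3LYP-D3(BJ)/def2-SVP in the gas phase that comes to -9.5 kcal/mol.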